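Start with what is drawn, and ask of everything else what it rests on: `CC(C)c1c[c:10]([O:8][CH2:6][CH:3]=[CH2:9])[cH:11][cH:4][cH:7]1>>CC(C)C1=C[C:10](=[O:8])[C@H:11]([CH2:9][CH:3]=[CH2:6])[CH:4]=[CH:7]1`. On the left, O8 links the ring carbon C10 to C6, the methylene end of an allyl group whose double bond joins C3 and C9. Next to C10 stands C11, a ring carbon that bears a hydrogen, and the isopropyl group sits on the ring carbon opposite C11. On the right, C11 bears that hydrogen and the allyl chain, now attached through C9, and O8 is a carbonyl oxygen on C10. The drawing demands this much: C11-C9 forms and O8-C6 breaks. In the same step, C10-O8 rises to a double bond, C6-C3 rises to a double bond and C3-C9 drops to a single bond. As drawn, from left to right, this step is a Claisen-type [3,3]-sigmatropic rearrangement of an allyl vinyl or allyl aryl ether, sulfide or amine. The atoms O8, C6, C3, C9, C11 and C10 make up the ring in which the bonds form and break, and at the saddle point they lie roughly as in the boat form of cyclohexane, not as in its chair form.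

A sceptic now has to ask what the barrier of this saddle point is. Counted from which structure? In which kind of energy? Does the figure stay put when the same geometries are taken to another level? And where does the step end?

The count has to be fixed before any figure can mean anything: unless something else is named, barriers are counted from the reactant at its lowest located minimum and given in electronic energy, in the gas phase, at ωB97M-V/def2-TZVP//B3LYP-D3(BJ)/def2-SVP. The saddle point then carries a barrier that comes to 44.8 kcal/mol in electronic energy above the reactant at its lowest located minimum at ωB97M-V/def2-TZVP//B3LYP-D3(BJ)/def2-SVP in the gas phase.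

How much of that figure belongs to the choice of level? The geometries can stay as they are while only the energy is taken anew. Across the levels, the barrier in electronic energy above the reactant at its lowest located minimum in the gas phase, always with the saddle point and the minima on both sides as optimised at B3LYP-D3(BJ)/def2-SVP, comes to 37.9 kcal/mol at B3LYP-D3(BJ)/def2-SVP, 46.3 kcal/mol at M06-2X/def2-TZVP, 39.7 kcal/mol at PBE0-D3(BJ)/def2-TZVP, 44.3 kcal/mol at ωB97X-D/def2-TZVP and 44.8 kcal/mol at ωB97M-V/def2-TZVP.

What has to be known next is how each figure stands against the level that supplied the geometries. Taking the levels one at a time, in electronic energy in the gas phase, the change from B3LYP-D3(BJ)/def2-SVP to PBE0-D3(BJ)/def2-TZVP//B3LYP-D3(BJ)/def2-SVP raises the barrier, counted from the reactant at its lowest located minimum, by 1.8 kcal/mol. For the second, in electronic energy in the gas phase, the change from B3LYP-D3(BJ)/def2-SVP to ωB97X-D/def2-TZVP//B3LYP-D3(BJ)/def2-SVP raises the barrier, counted from the reactant at its lowest located minimum, by 6.4 kcal/mol. For the third, in electronic energy in the gas phase, the change from B3LYP-D3(BJ)/def2-SVP to M06-2X/def2-TZVP//B3LYP-D3(BJ)/def2-SVP raises the barrier, counted from the reactant at its lowest located minimum, by 8.4 kcal/mol.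

One question remains: where does the path end? The step has a reaction energy of 8.6 kcal/mol in electronic energy between the minima at the two ends of the path at ωB97M-V/def2-TZVP//B3LYP-D3(BJ)/def2-SVP in the gas phase. The path also shows a reaction energy of 10.2 kcal/mol in electronic energy between the minima at the two ends of the path at B3LYP-D3(BJ)/def2-SVP in the gas phase.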